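`O=S(=O)(Cc1ccccc1)N1CC[C@H](NC[C:5]([N:6]2[CH2:3][CH2:1][N:8]([CH2:4]c3ccc(Cl)cc3)[CH2:2][CH2:7]2)=[O:9])C1`

Benzene rings, a pyrrolidine and a piperazine make up this case, and each ring stands apart, joined to its neighbours by short chains. A sulfonyl group and a methylene tie the pyrrolidine nitrogen to the unsubstituted benzene ring; a ring carbon of the pyrrolidine, a stereocentre, bears a secondary amine, and a methylene leads from that amine to carbonyl carbon C5. C5 carries O9 and sits on piperazine nitrogen N6, while methylene C4 links the opposite nitrogen, N8, to the benzene ring with chlorine at its para position. The whole is `O=S(=O)(Cc1ccccc1)N1CC[C@H](NC[C:5]([N:6]2[CH2:3][CH2:1][N:8]([CH2:4]c3ccc(Cl)cc3)[CH2:2][CH2:7]2)=[O:9])C1`.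

The motion is a piperazine ring leaving its chair. The ring runs C1-C3-N6-C7-C2-N8, its four carbons bearing only hydrogens, its substituents standing on the two nitrogens. The drawing leaves several matters open. Where does C4 stand at the start, and what shape does the ring reach at the far minimum? How far does the ring pucker change along the way? Does N8 stay pyramidal, and does the amide at C5-N6 stay planar at the top?

C4 on N8 is equatorial in the starting chair. The two minima are a chair and a twist-boat. At the top of the barrier the total pucker of the ring comes to 0.59 Å; it is 0.57 Å in the chair and 0.73 Å in the twist-boat. In the chair the angle sum at N8 is about 330°, at the top of the barrier 349°, in the twist-boat about 335°. The twist about C5-N6 (zero when flat) measures about 5° at the top of the barrier.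

The energies follow from these geometries. The medium is the gas phase, the energy electronic, the zero the starting minimum. The level is a learned one: OrbMol v2, a neural network potential that copies ωB97M-V/def2-TZVPD; only one starting conformer was followed. The path from the chair carries a 10.8 kcal/mol barrier, paired with 7.7 kcal/mol for the reverse step. The second minimum sits 3.1 kcal/mol above the first. This is the first leg of a ring inversion; the way on to the other chair was not computed.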